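How high is the barrier of this step, and what does that number depend on? Six atoms make up the ring in which the bonds change, in the reaction as drawn: `FC(F)(F)/[CH:6]=[CH:1]/[CH:8]=[CH2:9].O=C[C:4](F)=[CH2:3]>>O=C[C@@:4]1(F)[CH2:9][CH:8]=[CH:1][C@H:6](C(F)(F)F)[CH2:3]1`. As drawn, from left to right, this step is a Diels-Alder reaction. Four of the ring atoms, C9, C8, C1 and C6, come from the carbon chain of `[CH2:9]=[CH:8]/[CH:1]=[CH:6]/C(F)(F)F`, which carries the trifluoromethyl group on C6. The other two, C4 and C3, are the double bond of `[CH2:3]=[C:4](F)C=O`, and C4 carries the fluorine and the formyl group. C9-C4 forms and C6-C3 forms. C9-C8 and C1-C6 drop to single bonds, C4-C3 drops to a single bond, and C8-C1 rises to a double bond. The transition state has the exo shape, with the formyl C=O s-cis to the C4-C3 double bond.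

One saddle point can carry several numbers. From which starting point is the climb counted? How far does the number move when the method changes, and how far when a solvent model is added?

To fix the terms, what follows is electronic energy at ωB97M-V/def2-TZVP on geometries from B3LYP-D3(BJ)/def2-SVP in the gas phase, with each barrier counted from the separated molecules, wherever nothing else is named. The step has an 18.0 kcal/mol barrier at ωB97M-V/def2-TZVP//B3LYP-D3(BJ)/def2-SVP in the gas phase, in electronic energy, above the separated molecules.

The two partners also form a complex at the reactant end of the path, and that minimum is a second starting point. From there the step has a 19.8 kcal/mol barrier at ωB97M-V/def2-TZVP//B3LYP-D3(BJ)/def2-SVP in the gas phase, in electronic energy, above the complex of the two partners. For the two zeros side by side, counted from the complex of the two partners the barrier in electronic energy at B3LYP-D3(BJ)/def2-SVP in the gas phase is 4.1 kcal/mol higher than counted from the separated molecules. Keep basis-set superposition in mind: with a double-zeta basis, partners that sit close use each other's basis functions, so the complex and the saddle point both come out a few kcal/mol too low relative to the separated molecules.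

Now the method changes while the geometries stay as they are. Keeping the structures of the saddle point and of the minima on both sides as B3LYP-D3(BJ)/def2-SVP gave them, the barrier in electronic energy above the separated molecules in the gas phase is 10.6 kcal/mol at B3LYP-D3(BJ)/def2-SVP, 13.1 kcal/mol at M06-2X/6-31G(d), 16.7 kcal/mol at M06-2X/def2-TZVP, 12.2 kcal/mol at PBE0-D3(BJ)/def2-TZVP and 18.0 kcal/mol at ωB97M-V/def2-TZVP. Measured against the geometry's own level, going from B3LYP-D3(BJ)/def2-SVP to M06-2X/6-31G(d)//B3LYP-D3(BJ)/def2-SVP, in electronic energy in the gas phase, raises the barrier, counted from the separated molecules, by 2.5 kcal/mol. The same comparison continues with the next two methods: going from B3LYP-D3(BJ)/def2-SVP to M06-2X/def2-TZVP//B3LYP-D3(BJ)/def2-SVP, in electronic energy in the gas phase, raises the barrier, counted from the separated molecules, by 6.1 kcal/mol, and going from B3LYP-D3(BJ)/def2-SVP to PBE0-D3(BJ)/def2-TZVP//B3LYP-D3(BJ)/def2-SVP, in electronic energy in the gas phase, raises the barrier, counted from the separated molecules, by 1.6 kcal/mol.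

Solvent comes last. Going from the gas phase to a conductor-like polarizable continuum model of acetonitrile at B3LYP-D3(BJ)/def2-SVP, in electronic energy, moves the barrier, counted from the separated molecules, by 0.1 kcal/mol: the two values count as about the same; going from the gas phase to the SMD (solvation model based on density) continuum model of acetonitrile at B3LYP-D3(BJ)/def2-SVP, in electronic energy, moves the barrier, counted from the separated molecules, by 0.9 kcal/mol: the two values count as about the same. The other solvent is treated in the same two ways: going from the gas phase to a conductor-like polarizable continuum model of toluene at B3LYP-D3(BJ)/def2-SVP, in electronic energy, moves the barrier, counted from the separated molecules, by 0.0 kcal/mol: the two values count as about the same; going from the gas phase to the SMD (solvation model based on density) continuum model of toluene at B3LYP-D3(BJ)/def2-SVP, in electronic energy, moves the barrier, counted from the separated molecules, by 0.3 kcal/mol: the two values count as about the same.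

Where does the step lead? The step has a -42.1 kcal/mol reaction energy at B3LYP-D3(BJ)/def2-SVP in the gas phase, in electronic energy, between the minima at the two ends of the path. It also has a -46.3 kcal/mol reaction energy at ωB97M-V/def2-TZVP//B3LYP-D3(BJ)/def2-SVP in the gas phase, in electronic energy, between the minima at the two ends of the path.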